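`CCC[C@H:4]1[CH2:5][CH2:6][C:2]1=O`

C4-C5 and C6-C2 are the two bonds you have to break in `CCC[C@H:4]1[CH2:5][CH2:6][C:2]1=O>>CCC[CH:4]=[C:2]=O.[CH2:5]=[CH2:6]`. As drawn, from left to right, this step is a [2+2] cycloreversion of a cyclobutanone to a ketene and an alkene. What are you looking at on the left? It is a cyclobutanone, a four-membered ring of C2, C4, C5 and C6, and C2 is its carbonyl carbon. What sits at the reacting atoms? C4 is a stereocentre that carries a propyl chain and one hydrogen, while C5 and C6 are methylene groups. And what do you find on the right? You find two separate molecules. In the ketene, C4-C2 rises to a double bond, and C2 now bears two double bonds, one to oxygen and one to C4. In the alkene, C5-C6 rises to a double bond between two methylene ends. Electronic energies in the gas phase, barriers from the reactant at its lowest located minimum; both levels on geometries from B3LYP-D3(BJ)/def2-SVP. This step's barrier is 53.2 kcal/mol at M06-2X/def2-TZVP and 55.7 kcal/mol at ωB97M-V/def2-TZVP: it moves by +2.5 kcal/mol. For that change the class's median is +2.2 kcal/mol over 44 steps computed alike; eight of ten lie between +1.9 kcal/mol and +3.2 kcal/mol; this step lies inside that span. For a next step of this class computed alike, add the class's median to its barrier at M06-2X/def2-TZVP and allow 1.0 kcal/mol either way for the barrier at ωB97M-V/def2-TZVP: in the class itself that held for eight of ten or more of the steps. If nothing is added, this step's barrier at M06-2X/def2-TZVP is 2.5 kcal/mol off the one at ωB97M-V/def2-TZVP; the sum with the median, 55.4 kcal/mol, is 0.3 kcal/mol off, within the allowance. This step is one of the 44 steps counted.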